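`C[C:2]#[N+:3][O-:1].COB(OC)[C:9]#[CH:5]>>COB(OC)[c:9]1[o:1][n:3][c:2](C)[cH:5]1`

`C1CC1[C:2]#[N+:3][O-:1].COB(OC)[C:9]#[CH:5]>>COB(OC)[c:9]1[o:1][n:3][c:2](C2CC2)[cH:5]1`

Each of the two reactions drawn here, read from left to right, is a 1,3-dipolar cycloaddition of a nitrile oxide to an alkyne.

The single change between the two structures is the group on C2: a methyl group in the methyl member and, in the cyclopropyl member, a cyclopropyl group, a three-membered carbon ring joined to C2 through one of its carbons. Each group stands directly on a reacting atom: C2 is one end of the new bond C2-C5. The nitrile oxide of the methyl member is acetonitrile oxide, and that of the cyclopropyl member is cyclopropanecarbonitrile oxide. Each has the chain of C2, N3 and O1, with a triple bond C2-N3, a positive formal charge on N3 and a negative one on O1. The partner in both members is dimethyl ethynylboronate, a terminal alkyne: C5 bears hydrogen, C9 bears a boron atom with two methoxy groups, and C5-C9 is the triple bond. In both members two bonds form, C2-C5 and O1-C9, and no bond breaks as drawn. These two bonds close a ring of five atoms: O1, N3, C2, C5 and C9. Each product is an isoxazole, with N3 bonded to O1, the varied group on C2, hydrogen on C5, and the boron atom with its two methoxy groups on C9.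

No lower barrier is named where the two lie within 1.0 kcal/mol; for either member a barrier is the height above the separated molecules; every barrier below is computed at B3LYP-D3(BJ)/def2-SVP in the gas phase; the geometries come from B3LYP-D3(BJ)/def2-SVP for both kinds of energy, the harmonic frequencies from the same level; 298.15 K and 1 atm, ideal gas, are the conditions of the free energies; two freely moving molecules have become one body at the saddle point, which trades translation and rotation for vibration, and the free energy counts this trade where the electronic energy does not. The barriers in electronic energy are 6.5 kcal/mol for the methyl member and 5.4 kcal/mol for the cyclopropyl member; the cyclopropyl member's is the lower by 1.1 kcal/mol. For the methyl member the barrier in free energy is 18.6 kcal/mol, for the cyclopropyl member it is 18.4 kcal/mol; with 0.2 kcal/mol between the two, the barriers are too close to call. From electronic energy to free energy the methyl member's barrier moves by +12.1 kcal/mol and the cyclopropyl member's by +13.0 kcal/mol; the gap between the two, counted as the cyclopropyl member's barrier less the methyl member's, changes from -1.1 kcal/mol to -0.2 kcal/mol, by 0.9 kcal/mol. Among 244 counted pairs that 171 reactions of the class form, the same change of the kind of energy moves a barrier by 12.2 kcal/mol in the median and a pair's gap by 0.6 kcal/mol, sizes without sign; eight of ten gaps move by 1.3 kcal/mol or less; taken over the 130 pairs whose gap is called in electronic energy: the same order in free energy in 106, the other order in 1, too close to call in 23; this pair is among those counted. Where a further pair of the class comes in, the estimate of the gap in free energy is the gap in electronic energy, to within 1.3 kcal/mol in eight cases of ten; against a gap's 0.6 kcal/mol, a barrier's own median move is 12.2 kcal/mol: twice as much or more; how true the harmonic treatment is lies outside these numbers. Worked on this pair: a move of 0.9 kcal/mol, within the allowance of 1.3 kcal/mol; the cyclopropyl member has the lower barrier in electronic energy; in free energy the two are too close to call.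

How often such an estimate holds was counted on some computed cases of the class; for further cases it may hold less often.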